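I start at the reactant end, where every bond stands as drawn. The step is `FC(F)(F)c1cccc([C@H:8]([CH2:1][CH:4]=[CH2:7])[CH:3]=[CH2:2])c1>>FC(F)(F)c1cccc(/[CH:8]=[CH:3]\[CH2:2][CH2:7][CH:4]=[CH2:1])c1`. As drawn, from left to right, this step is a Cope rearrangement.

Left side first. C8 carries a hydrogen and an aryl ring, and that ring bears a trifluoromethyl group. C8 also carries two arms. In the short arm, C3 is bonded to C8 and has a double bond to C2. In the long arm, C1 is bonded to C8, C4 is bonded to C1, and C4 has a double bond to C7. I write the chain out: C2, C3, C8, C1, C4, C7. That is six carbons in a row, with a double bond at each end of the row.

Now the right side. C7 and C2 are joined there, and C8 and C1 are apart. So C7-C2 forms and C1-C8 breaks. I check the rest of the drawing. C4-C1 rises to a double bond. C8-C3 rises to a double bond. C7-C4 drops to a single bond. C3-C2 drops to a single bond. The aryl ring and its trifluoromethyl group stay as drawn on both sides. The new chain runs from C8 through C3, C2, C7 and C4 to C1. I have my bonds.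

Now I fix my terms for the walk along the path. The level is B3LYP-D3(BJ)/def2-SVP in the gas phase, the energies are given in electronic energy and a barrier is counted from the minimum at the reactant end of the path, unless something else is named. Bond orders are Wiberg bond orders in the IAO basis.

On the way up I watch two pairs of atoms, C7 with C2 and C1 with C8. 23% into the stretch of the path in which the bonds change, the electronic energy at B3LYP-D3(BJ)/def2-SVP in the gas phase stands at 29.5 kcal/mol above the minimum at the reactant end of the path; C7-C2 is 2.62 Å long (bond order 0.08), C1-C8 is 1.96 Å long (0.71).

Where does the transition state lie? 50% of the stretch of the path in which the bonds change lies before the transition state. By the bonds, at the transition state the two forming and breaking bonds stand, on average, at 48% of their change in bond order; under 40% counts as early and over 60% as late, so it is central; the per cent of the stretch measures something else, the place on the way.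

How high does it stand? The climb comes out as a barrier of 37.3 kcal/mol in electronic energy above the minimum at the reactant end of the path at B3LYP-D3(BJ)/def2-SVP in the gas phase. Beside it I set a barrier of 46.8 kcal/mol in electronic energy above the minimum at the reactant end of the path at ωB97M-V/def2-TZVP//B3LYP-D3(BJ)/def2-SVP in the gas phase. At the transition state the reacting atoms form a ring of six, and the ring is a boat.

Do C7-C2 and C1-C8 change together, or one after the other? Along the path C7-C2 lags behind C1-C8. C1-C8 reaches half of its change at 40% of the stretch of the path in which the bonds change, and C7-C2 reaches half of its change at 62% of that stretch. The path runs in one stage.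

I return to the same two pairs, C7 with C2 and C1 with C8. 99% into the stretch of the path in which the bonds change, the electronic energy at B3LYP-D3(BJ)/def2-SVP in the gas phase stands at 13.0 kcal/mol above the minimum at the reactant end of the path; C7-C2 is 1.67 Å long (bond order 0.91), C1-C8 is 2.75 Å long (0.02). From the point at 99% of that stretch the energy has 16.0 kcal/mol yet to fall to the minimum at the product end of the path. I close on a reaction energy that comes to -3.0 kcal/mol in electronic energy between the minima at the two ends of the path at B3LYP-D3(BJ)/def2-SVP in the gas phase.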